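`[Pd+:3](<-[OH:6][B-:5](O)([c:4]1ccc(F)cc1)O)([c:2]1c2c(ccc1)cc1c(-c3nc4ccccc4n3C1)n2)<-[P:1](C)(C)c1ccccc1`

Two aryl groups to keep track of. The fluorophenyl ring, with its fluorine para to C4, sits on B5 through C4, and the fused ring system sits on Pd3 through C2. That system is a quinoline core with a benzimidazole tied to it by a methylene, which closes a five-membered ring, and C2 is the benzo carbon next to the fusion atom that carries the ring nitrogen.

Here is the step: `[Pd+:3](<-[OH:6][B-:5](O)([c:4]1ccc(F)cc1)O)([c:2]1c2c(ccc1)cc1c(-c3nc4ccccc4n3C1)n2)<-[P:1](C)(C)c1ccccc1>>[Pd:3](<-[P:1](c1ccccc1)(C)C)(<-[OH:6][B:5](O)O)([c:4]1ccc(cc1)F)[c:2]1cccc2cc3Cn4c(-c3nc12)nc1ccccc41`.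

The drawing shows a transmetalation from a bound boronate.

Reading the start: B5 carries C4, O6 and two further hydroxyl groups, and O6 is the hydroxyl oxygen that also donates to Pd3, which links Pd3 to B5 through oxygen. The drawn charges are plus on Pd3 and minus on B5. At the end both charges are gone, B5 holds only its three oxygens, and O6 stays on Pd3. The fluorophenyl is the group that travels, while the fused system stays on Pd3 throughout.

Both geometries and energies come from OrbMol v2, which is a neural network potential.

Pd3 carries dimethylphenylphosphine through P1. Pd3-C4 forms and C4-B5 breaks.

The drawing leaves a few things open. Does C4 already touch Pd3 before the step? The drawing leaves it out, but C4 bridges B5 and Pd3 from the start. With that contact, Pd3, C4, B5 and O6 form a four-membered ring. How do the groups lie around Pd3 at the top of the path? At the saddle point C4 stands opposite P1, and O6 opposite C2.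

How far has the transfer gone at that point? At the saddle point Pd3-C4 measures 2.15 Å; it is 2.32 Å before the step and 2.04 Å after the step. Before the step C4-B5 is 1.66 Å, at the transition state 2.01 Å. The angle Pd3-C4-B5 is 86° before the step and 76° at the saddle point. Before the step Pd3-O6 is 2.11 Å, at the saddle point 2.14 Å. And what happens to the other two groups on Pd3? Pd3-P1 runs from 2.22 Å through 2.27 Å in the transition state to 2.34 Å. The angle C2-Pd3-O6 moves from 175° through 172° at the saddle point to 175°.

The potential was trained to match ωB97M-V with def2-TZVPD.

On to the energies.

The zero is the starting form, in gas-phase electronic energy.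

The path has a barrier of 12.5 kcal/mol.

The path was traced from a single starting conformer.

The end lies at -0.9 kcal/mol against the start, which counts as level.

This is one step of the cycle, from a complex treated as formed.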